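`CC(=O)[CH:2]=[N+:8]=[N-:7].C[C:1](C)=[CH:6]C(=O)C(F)(F)F`

The diazo carbon C2 in `CC(=O)[CH:2]=[N+:8]=[N-:7]` carries an acetyl group and one hydrogen, and the outer nitrogen of that chain is N7. In the partner `C[C:1](C)=[CH:6]C(=O)C(F)(F)F`, C1 carries two methyl groups, and its neighbour C6 carries one hydrogen and the trifluoroacetyl group. The whole change as drawn is `CC(=O)[CH:2]=[N+:8]=[N-:7].C[C:1](C)=[CH:6]C(=O)C(F)(F)F>>CC(=O)[C@@H:2]1[N:8]=[N:7][C@H:6](C(=O)C(F)(F)F)[C:1]1(C)C`. As drawn, from left to right, this step is a 1,3-dipolar cycloaddition of a diazo compound to an alkene. C2-C1 and N7-C6 are the new bonds. The product is a ring of five atoms that keeps a nitrogen-nitrogen double bond.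

From these structures the forecaster reasoned that the acetyl group would make C2 a weaker nucleophile. It reasoned that the trifluoroacetyl group would make the alkene a strong acceptor with C1 as its electrophilic site. The two methyl groups on C1 and the acetyl group on C2 were expected to hinder the approach, and the lost conjugation of the enone should cost something as well. The forecaster judged that these costs would put the barrier above that of a bare diazoalkane with a terminal acceptor alkene. For the overall energy it reasoned that trading two pi bonds for two sigma bonds would pay well, and that the methyl groups, the lost conjugation and the weak nitrogen-nitrogen double bond should give some of that back. It expected a clearly downhill step.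

Energies are given in electronic energy at ωB97M-V/def2-TZVP//B3LYP-D3(BJ)/def2-SVP in the gas phase and a barrier is counted from the separated molecules, unless something else is named. The calculation finds a barrier that comes to 15.9 kcal/mol above the separated molecules, in electronic energy at ωB97M-V/def2-TZVP//B3LYP-D3(BJ)/def2-SVP in the gas phase. The blind forecast of 16.0 kcal/mol for the barrier in electronic energy above the separated molecules at ωB97M-V/def2-TZVP//B3LYP-D3(BJ)/def2-SVP in the gas phase came out 0.1 kcal/mol too high, which counts as a hit.

That is one way of quoting this saddle point. With zero-point energy included, the same saddle point has a barrier that comes to 17.8 kcal/mol above the separated molecules, in electronic energy with zero-point energy at ωB97M-V/def2-TZVP//B3LYP-D3(BJ)/def2-SVP in the gas phase. Enthalpy comes next, with a barrier that comes to 16.9 kcal/mol above the separated molecules, in enthalpy at ωB97M-V/def2-TZVP//B3LYP-D3(BJ)/def2-SVP in the gas phase. Free energy brings a barrier that comes to 32.5 kcal/mol above the separated molecules, in free energy (harmonic, 1 atm) at ωB97M-V/def2-TZVP//B3LYP-D3(BJ)/def2-SVP in the gas phase. Treating the low modes after Grimme gives a barrier that comes to 32.7 kcal/mol above the separated molecules, in free energy (low modes after Grimme, 1 atm) at ωB97M-V/def2-TZVP//B3LYP-D3(BJ)/def2-SVP in the gas phase.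

A standard state is the fixed pressure or concentration to which every dissolved species is referred when its free energy is quoted. The harmonic treatment then shows a barrier that comes to 30.6 kcal/mol above the separated molecules, in free energy (harmonic, 1 M) at ωB97M-V/def2-TZVP//B3LYP-D3(BJ)/def2-SVP in the gas phase. The Grimme treatment shows a barrier that comes to 30.9 kcal/mol above the separated molecules, in free energy (low modes after Grimme, 1 M) at ωB97M-V/def2-TZVP//B3LYP-D3(BJ)/def2-SVP in the gas phase.

The count can also start elsewhere, from the complex that the two partners form. Electronic energy from that start shows a barrier that comes to 24.2 kcal/mol above the complex of the two partners, in electronic energy at ωB97M-V/def2-TZVP//B3LYP-D3(BJ)/def2-SVP in the gas phase. Free energy from the same start shows a barrier that comes to 28.0 kcal/mol above the complex of the two partners, in free energy (harmonic, 1 atm) at ωB97M-V/def2-TZVP//B3LYP-D3(BJ)/def2-SVP in the gas phase. Counted from the complex of the two partners the barrier in electronic energy at B3LYP-D3(BJ)/def2-SVP in the gas phase is 11.5 kcal/mol higher than counted from the separated molecules. The depth of the complex is no sharp number here: in a double-zeta basis close partners borrow each other's basis functions, and that lowers both the complex and the transition state by a few kcal/mol against the separated molecules.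

That leaves the other end of the path, the closed ring.

The step ends with a reaction energy of -14.1 kcal/mol between the minima at the two ends of the path, in electronic energy at ωB97M-V/def2-TZVP//B3LYP-D3(BJ)/def2-SVP in the gas phase. The same two minima show a reaction energy of -4.4 kcal/mol between the minima at the two ends of the path, in electronic energy at B3LYP-D3(BJ)/def2-SVP in the gas phase. The two sides also have a reaction energy of -22.3 kcal/mol between the separate, relaxed molecules of the two sides, in electronic energy at ωB97M-V/def2-TZVP//B3LYP-D3(BJ)/def2-SVP in the gas phase. The blind forecast of -31.0 kcal/mol for the reaction energy in electronic energy between the separate, relaxed molecules of the two sides at ωB97M-V/def2-TZVP//B3LYP-D3(BJ)/def2-SVP in the gas phase came out 8.7 kcal/mol too low.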